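What changes between the two sides of this step, and what margin do I keep on a further step of the same class?

Begin with the groups on the reacting atoms in `[CH:8]#[N+:5][O-:1].O=C1CC[CH:6]=[C:2]1Br>>O=C1CC[C@@H:6]2[CH:8]=[N:5][O:1][C@:2]12Br`: C2 carries a bromine and stands next to the ketone carbonyl, C6 carries one hydrogen and stands next to a ring methylene, and C8 carries one hydrogen.

The step drawn here, read from left to right, is a 1,3-dipolar cycloaddition of a nitrile oxide to an alkene.

Two molecules stand on the left. The nitrile oxide is a chain of three atoms, C8, N5 and O1, with a triple bond between C8 and N5, a positive formal charge on N5 and a negative formal charge on O1. Its partner is a five-membered ring ketone with a carbon-carbon double bond between C6 and C2. One molecule stands on the right, a fused bicyclic ketone with no formal charges. Two bonds form: C8-C6 and O1-C2. C6-C2 drops to a single bond, and C8-N5, triple on the left, is a double bond on the right. The new five-membered ring runs through C6, C8, N5, O1 and C2, and it shares C6-C2 with the ketone ring. Both C2 and C6 are drawn with a defined configuration in the product.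

One set of geometries, optimised at B3LYP-D3(BJ)/def2-SVP, serves both levels; by reaction energy is meant the difference between the separate, relaxed molecules of the two sides; all energies are electronic energies in the gas phase. At M06-2X/def2-TZVP this step's reaction energy is -38.7 kcal/mol; at ωB97M-V/def2-TZVP it is -42.7 kcal/mol: a shift of -4.0 kcal/mol. In this class, with 1,539 steps counted, shifts run from -5.1 kcal/mol to -3.3 kcal/mol in eight cases of ten, with a median of -4.3 kcal/mol; this step, one of those counted, lies inside that span. As to a further step of the class, the estimate of the reaction energy at ωB97M-V/def2-TZVP is the value at M06-2X/def2-TZVP less 4.3 kcal/mol, give or take 1.0 kcal/mol (how far the span above reaches from its median); the margin tells how well the one level can stand in for the other in this class, not how accurate either is. On this step: -38.7 kcal/mol less 4.3 kcal/mol gives -43.0 kcal/mol, where ωB97M-V/def2-TZVP gives -42.7 kcal/mol, 0.3 kcal/mol away, inside the margin.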